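Two bonds have to be made in `C[C:9]#[N+:5][N-:6]c1ccccc1.CS[C:2]#[C:1]C>>CS[c:2]1[n:6](-c2ccccc2)[n:5][c:9](C)[c:1]1C`, C9-C1 and N6-C2, and none has to be broken. As drawn, from left to right, this step is a 1,3-dipolar cycloaddition of a nitrile imine to an alkyne.

Let us read the partners atom by atom, from the left. In `C[C:9]#[N+:5][N-:6]c1ccccc1` the chain runs from C9, which carries a methyl group, through N5 to N6, which carries the phenyl group. C9 and N5 are drawn with a triple bond between them, N5 holds the formal positive charge and N6 the formal negative charge. In `C[C:1]#[C:2]SC` C1 and C2 are also joined by a triple bond; C1 carries a methyl group, and C2 carries a methylthio group through its sulfur.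

Now the other side of the arrow. In `CS[c:2]1[c:1](C)[c:9](C)[n:5][n:6]1-c1ccccc1` we count a five-membered ring, and walking round it we meet C2, N6, N5, C9 and C1. N6 keeps its phenyl group, C2 keeps its methylthio group, and the two formal charges are gone from the drawing. N5 stays between N6 and C9, and C1 stays bonded to C2. So the ring closes through C9-C1 on one side and N6-C2 on the other.

Two conventions go on the board now: energies are given in electronic energy at B3LYP-D3(BJ)/def2-SVP in the gas phase, unless something else is named, and a barrier is counted from the complex of the two partners. Likewise, by bond order is meant the Wiberg bond order in the IAO basis, by charge the IAO charge.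

We walk the path from the reactant end, with our eyes on C9, C1, N6 and C2. Where in the stretch does the transition state lie? The transition state lies at 17% of the stretch of the path in which the bonds change. Let us read C9-C1 and N6-C2 at that point. 17% into the stretch of the path in which the bonds change, the electronic energy at B3LYP-D3(BJ)/def2-SVP in the gas phase stands at 9.9 kcal/mol above the complex of the two partners; C9-C1 is 2.26 Å long (bond order 0.24), N6-C2 is 2.57 Å long (0.14). In the calculation the climb comes out as a barrier of 9.9 kcal/mol in electronic energy above the complex of the two partners at B3LYP-D3(BJ)/def2-SVP in the gas phase. Beside it stands a barrier of 12.5 kcal/mol in electronic energy above the complex of the two partners at ωB97M-V/def2-TZVP//B3LYP-D3(BJ)/def2-SVP in the gas phase.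

How far have the two forming bonds come by the transition state? The two forming bonds have made 15% of their change in bond order at the transition state, on average: by that measure (under 40% early, over 60% late) it is early; where it lies on the way, in per cent of the stretch, is another measure.

Do C9-C1 and N6-C2 change together, or one after the other? Along the path C9-C1 changes before N6-C2. C9-C1 is half changed at 36% of the stretch of the path in which the bonds change, and N6-C2 is half changed at 58% of that stretch. The path has a single stage.

We return to C9-C1 and N6-C2 and read them again. 75% into the stretch of the path in which the bonds change, the electronic energy at B3LYP-D3(BJ)/def2-SVP in the gas phase stands at 41.9 kcal/mol below the complex of the two partners; C9-C1 is 1.49 Å long (bond order 1.08), N6-C2 is 1.82 Å long (0.84). The point at 75% of that stretch is not the path's end: its energy stands 55.3 kcal/mol above the minimum at the product end of the path. The calculation gives a reaction energy of -97.2 kcal/mol in electronic energy between the minima at the two ends of the path at B3LYP-D3(BJ)/def2-SVP in the gas phase.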